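Let us write the step on the board: `C/[N:7]=[C:8](\N)[C:5](=O)[C@@H:6](C)O>>C[N:7]1[C:5](=O)[C@@:8]1(N)[C@@H:6](C)O`. The forecaster pictured an open chain folding into a three-membered ring. We can read the drawing together. C5 carries the carbonyl oxygen and is bonded to both C6 and C8. C8 carries an amino group and is doubly bonded to N7, and N7 bears a methyl group. C6 bears a methyl group and a hydroxyl group. On the right, N7, C5 and C8 make up the ring, C5 keeps its oxygen, and C6 hangs from C8. C6-C8 and C5-N7 form, C6-C5 breaks, and C8-N7 drops to a single bond in the same step.

The forecaster pictured C6 moving from C5 to C8 with N7 attacking C5 in the same movement. The forecaster mistook C8, a partially positive amidine carbon, for an electron-rich terminus, and so judged that it would give the shift little electronic push. The forecaster argued that a small ring holding a carbonyl and a nitrogen would be much less comfortable than the conjugated open chain. The forecaster concluded that the step would be strongly uphill with a barrier to match. The forecaster expected a late transition state with the new ring nearly closed and C6 largely attached to C8. From this picture the forecaster guessed a barrier and a distance for each of the two forming bonds.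

Let us turn to the energies. Energies are given in electronic energy at B3LYP-D3(BJ)/def2-SVP in the gas phase, unless something else is named, and a barrier is counted from the minimum at the reactant end of the path. For the balance of the step we have a 30.1 kcal/mol reaction energy in electronic energy between the minima at the two ends of the path at B3LYP-D3(BJ)/def2-SVP in the gas phase. How high is the pass? The computed profile has a barrier in electronic energy above the minimum at the reactant end of the path at B3LYP-D3(BJ)/def2-SVP in the gas phase that comes to 89.1 kcal/mol. The blind forecast of 60.0 kcal/mol for the barrier in electronic energy above the minimum at the reactant end of the path at B3LYP-D3(BJ)/def2-SVP in the gas phase was 29.1 kcal/mol too low.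

Now the geometry. Take the migrating carbon and its new partner: the optimised structure has C6-C8 at 2.29 Å at the transition state. The forecast of 2.05 Å for C6-C8 was 0.24 Å too short. The endpoint of this bond is C6-C8 at 1.54 Å at the product end of the path.

The ring closure comes next, and here we read C5-N7 at 1.55 Å at the transition state. The forecast of 1.70 Å for C5-N7 was 0.15 Å too long, which counts as a hit. This bond ends at C5-N7 at 1.32 Å at the product end of the path. For the bond that C6 gives up, we compare C6-C5 at 1.52 Å at the reactant end of the path with C6-C5 at 2.11 Å at the transition state.

Next come bond orders and charges, and the charges are IAO charges and the bond orders are of Wiberg's kind, in the IAO basis. The two forming bonds show C6-C8 with a bond order of 0.24 at the transition state and C5-N7 with a bond order of 0.74. Beside them stand C6-C5 with a bond order of 0.31 and C8-N7 with a bond order of 1.07. For the nitrogen end of the new ring bond we read -0.35 e on N7 at the reactant end of the path and -0.28 e on N7 at the transition state. For its carbon end we read 0.35 e on C5 at the reactant end of the path and 0.38 e on C5 at the transition state.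

How far has each bond come? C6-C8 stands at 25% of its change in bond order. C5-N7 stands at 59% of its change in bond order. C6-C5 stands at 68% of its change in bond order. At the transition state, C5-N7 is further along than C6-C8, and at the transition state, C6-C5 is further along than C6-C8. Along the path C5-N7 changes before C6-C8. The path runs in one stage, with a synchronicity of 0.75 at the transition state. The three forming and breaking bonds have made 50% of their change in bond order on average at the transition state. The blind forecast that the transition state would be late does not hold: the saddle point is central.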